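What do the drawn structures alone tell? The reactant is `[H]/N=C(NC)/[C:9](=[N:1]\[H])[CH:5]=O`. Its carbon C9 carries three things: a double bond to N1, which bears one hydrogen; a single bond to the formyl carbon C5; and a single bond to an amidine carbon that holds an imine nitrogen and a methylamino group. C5 bears one hydrogen and a carbonyl oxygen. The product is `[H]/N=C(NC)/[C-:9]=[NH+:1]/[CH:5]=O`. There the formyl group sits on N1, which now has a formal positive charge and keeps its hydrogen, and C9 has a formal negative charge and two neighbours, N1 and the amidine carbon.

Two bonds are redrawn. C5-N1 forms. C9-C5 breaks. The formyl group moves from one end of the C9-N1 bond to the other, so the three reacting atoms C9, N1 and C5 make a three-membered ring at the transition state.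

A sceptic wants several things settled. How high is the barrier? Where on the path does the transition state lie? Which of the two bonds has come further there? Does the path hold a resting place between the two ends?

Any answer needs conventions. For the energies, barriers are counted from the minimum at the reactant end of the path; unless something else is named they are given in electronic energy, in the gas phase, at B3LYP-D3(BJ)/def2-SVP. For the bonds, the charges are IAO charges and the bond orders are of Wiberg's kind, in the IAO basis.

Begin at the reactant end and look at the distance between the formyl carbon and the nitrogen, and at the bond that still holds the formyl group on carbon: at 1% of the stretch of the path in which the bonds change the electronic energy at B3LYP-D3(BJ)/def2-SVP in the gas phase is 23.9 kcal/mol above the minimum at the reactant end of the path, with C5-N1 at 2.17 Å (bond order 0.08), C9-C5 at 1.54 Å (0.93).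

The next thing to know is the position of the saddle point. The calculation gives that the transition state comes at 44% of the stretch of the path in which the bonds change. As for its character, judged by how far the bond changes have come, the transition state is central.

How do the two bonds stand against each other? Each has its own midpoint. According to the calculation, C5-N1 reaches half of its change at 38% of the stretch of the path in which the bonds change. For the other bond, C9-C5 reaches half of its change at 48% of that stretch. At the top itself, at the transition state, C5-N1 is further along than C9-C5.

Is there a resting place on the way? The calculation finds that the path runs in one stage.

Now the height. The calculation gives a barrier in electronic energy above the minimum at the reactant end of the path at B3LYP-D3(BJ)/def2-SVP in the gas phase that comes to 59.0 kcal/mol. A second treatment of the same geometries gives a barrier in electronic energy above the minimum at the reactant end of the path at ωB97M-V/def2-TZVP//B3LYP-D3(BJ)/def2-SVP in the gas phase that comes to 57.5 kcal/mol.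

What remains is the product end. The things to look at are the same two distances, now with the formyl group on nitrogen, and the energy of the charge-separated structure: at 99% of the stretch of the path in which the bonds change the electronic energy at B3LYP-D3(BJ)/def2-SVP in the gas phase is 40.5 kcal/mol above the minimum at the reactant end of the path, with C5-N1 at 1.43 Å (bond order 0.98), C9-C5 at 2.27 Å (0.07).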